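The step as drawn is `COC[C@:2]12[CH:4]=[CH:5][C@H:7]([CH2:9][CH2:6]1)[C:1](C#N)=[C:10]2C#N>>COC[c:2]1[cH:4][cH:5][cH:7][c:1](C#N)[c:10]1C#N.[CH2:9]=[CH2:6]`, and its left side shows what sits at the reacting atoms: the bridgehead C2 bears a methoxymethyl group, the bridgehead C7 bears a hydrogen, and C10 and C1, the alkene carbons bonded to C2 and C7 respectively, each bear a cyano group. As drawn, from left to right, this step is a retro-Diels-Alder loss of an alkene from a bicyclooctadiene to an arene. In the reactant `COC[C@:2]12[CH:4]=[CH:5][C@H:7]([CH2:9][CH2:6]1)[C:1](C#N)=[C:10]2C#N`, three two-carbon bridges link C2 to C7. One bridge consists of C4 and C5, joined by a drawn double bond, each with one hydrogen. The second consists of C10 and C1, joined by a drawn double bond and carrying the two cyano groups. The third is saturated: the methylene carbons C6 and C9, with C6 bonded to C2 and C9 bonded to C7. C2 has four carbon neighbours and no hydrogen, whereas C7 has three carbon neighbours and one hydrogen. The ether oxygen stands one carbon away from C2. Two bonds break, C2-C6 and C7-C9, and these detach the saturated bridge; no bond forms between atoms that were previously unconnected. The detached pair leaves as ethene `[CH2:9]=[CH2:6]`, in which C9-C6 rises to a double bond and each carbon bears two hydrogens. The other product is `COC[c:2]1[cH:4][cH:5][cH:7][c:1](C#N)[c:10]1C#N`. What is new in it is the arene ring through C2, C4, C5, C7, C1 and C10: C2-C4, C2-C10, C5-C7 and C7-C1 gain double-bond character, while C4-C5 and C1-C10, double as drawn in the reactant, become arene ring bonds. On geometries from B3LYP-D3(BJ)/def2-SVP throughout: electronic energies in the gas phase, with barriers from the reactant at its lowest located minimum. This step's barrier reads 32.4 kcal/mol at M06-2X/def2-TZVP and 35.6 kcal/mol at ωB97M-V/def2-TZVP, a move by +3.2 kcal/mol. Among the 111 steps of its class computed alike the median move is +3.2 kcal/mol; between +2.9 kcal/mol and +3.6 kcal/mol lie eight of ten: this step lies inside that span. For a next step of this class computed alike: add the class's median to the barrier at M06-2X/def2-TZVP and allow for 0.4 kcal/mol: in eight of ten or more of these steps the sum lay that near the barrier at ωB97M-V/def2-TZVP. For this step the sum is 35.6 kcal/mol and the barrier at ωB97M-V/def2-TZVP 35.6 kcal/mol: 0.0 kcal/mol apart, within the allowance; with nothing added the two barriers lie 3.2 kcal/mol apart; this step is itself among the 111 steps counted.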